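`C=N[C:8](=[CH2:4])[CH:9](O)[C:5](=O)O`

C5-C4 has to form and C9-C5 has to break, in this reaction: `C=N[C:8](=[CH2:4])[CH:9](O)[C:5](=O)O>>C=N/[C:8]([CH2:4][C:5](=O)O)=[CH:9]\O`. What changes in this step is this: a carbon-carbon bond forms, a carbon-carbon bond breaks, a carbon-carbon single bond becomes a double bond and a carbon-carbon double bond becomes a single bond; the class of this step holds steps that start from one molecule, taken from two public data sets and computed anew, that share one pattern of such changes with it. Of a structure only the changing bonds, and which of them have an atom in common, decide on membership; 10 non-hydrogen atoms is the largest member's size. Note to self, reading the reactant off the drawing: it is one open chain with no ring anywhere, and C8 is the hub. C8 carries an imine nitrogen, whose other partner is a methylene carbon, and it is double-bonded to C4, a terminal methylene carbon with two hydrogens. Its remaining neighbour is C9, which bears a hydroxyl group, one hydrogen and C5. C5 is the carbon of a carboxylic acid group, with a carbonyl oxygen and a hydroxyl oxygen. So the acid carbon starts on C9, and C4 has no bond to it. C9-C5 breaks and C5-C4 forms, which hands the acid group from C9 to C4, with C8 between the two. C8-C4 drops to a single bond and C9-C8 rises to a double bond. At the saddle point the reacting atoms C4, C5, C8 and C9 form a ring of four atoms. What is new in the product: C9 is now an enol carbon, with its hydroxyl group and one hydrogen on the new C9-C8 double bond, and C4 is a methylene carbon joining C8 to the acid carbon C5. The two barriers told here count from the minimum at the reactant end of the path; in this class one molecule passes through the saddle point; all at B3LYP-D3(BJ)/def2-SVP, geometries and harmonic frequencies too, as an ideal gas at 298.15 K and 1 atm. Three terms lead from the electronic barrier to the free energy of activation: zero-point energy, thermal enthalpy, and minus the temperature times the entropy, each as a change. -2.5 kcal/mol: that is the correction of this step, whose barrier is 75.9 kcal/mol in electronic energy and 73.4 kcal/mol in free energy. 812 steps counted for the class: a median correction of -2.1 kcal/mol, four in five between -3.8 kcal/mol and -0.1 kcal/mol; this step's correction lies inside that range. To estimate a further step of this class, take 2.1 kcal/mol off its electronic barrier and expect to be within 2.0 kcal/mol, as for at least four in five counted steps. On this step the rule predicts 73.8 kcal/mol, the calculation finds 73.4 kcal/mol, 0.4 kcal/mol away, inside the margin.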